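Can you walk me through what changes in this reaction: `CCN(C1(C(N)=O)CCN(C(=O)c2nn(-c3ccc(Cl)cc3Cl)c(-c3ccc(Cl)cc3)c2C)CC1)[C:3](=[O:1])[O:5][C:7](C)(C)[CH3:2]>>CCN(C1(C(N)=O)CCN(C(=O)c2nn(-c3ccc(Cl)cc3Cl)c(-c3ccc(Cl)cc3)c2C)CC1)[C:3]([OH:1])=[O:5].C[C:7](C)=[CH2:2]`?

Let us take the bonds one at a time. O1-H2 forms, O5-C7 breaks and C2-H2 breaks, which makes one bond formed and two broken. Three further bonds change their character as drawn: C3-O1 drops to a single bond, C3-O5 becomes double, and C7-C2 rises to a double bond. The reaction is a loss of isobutene from a tert-butyl carbamate.

Now look at what sits on those atoms. C3 is the carbonyl carbon of the carbamate, and it carries O1, O5 and a nitrogen. That nitrogen bears an ethyl group and a ring carbon, which also holds a primary amide group. This ring carbon belongs to a six-membered ring, and none of the ring atoms carries a label. C7 is the central carbon of the tert-butyl group: it carries O5 and three methyl carbons, and C2 is one of those. H2 is one of the hydrogens on C2. On the product side stand two molecules, the acid with the former H2 on O1, and isobutene, with C7 and C2 joined by the double bond.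

What is open? How long is O5-C7 in the transition state? Where does H2 stand between C2 and O1 there? How high does the barrier lie?

For comparison, the computation finds O5-C7 of length 1.46 Å at the path's reactant end and C2-H2 at 1.09 Å at the path's reactant end. The three drawn bonds appear with an O1-H2 length of 1.38 Å and O5-C7 at 2.16 Å and C2-H2 at 1.27 Å at the saddle. On the other side, the acid has an O1-H2 distance of 0.98 Å at the path's end.

How much bonding do these contacts carry? Here, GFN2-xTB gave the bond orders, of Wiberg's kind. Around the hydrogen, the calculation puts C2-H2 with a bond order of 0.53 in the transition structure and O1-H2 with a bond order of 0.30. The breaking carbon-oxygen bond appears as O5-C7 with a bond order of 0.21. Around C3 stand C3-O1 with a bond order of 1.33 and C3-O5 with a bond order of 1.41. The two carbons of the coming isobutene show C7-C2 with a bond order of 1.36.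

That leaves the energy of the step.

The coordinates and energies were obtained with OrbMol v2, a neural network potential. The potential stands in for ωB97M-V/def2-TZVPD. Each electronic energy holds a correction from a small network taught on similar steps at the potential's target DFT level. For both remaining answers, barriers start from the minimum on the reactant side, in gas-phase electronic energy. The step has a barrier that comes to 41.4 kcal/mol. It closes with a reaction energy of 11.9 kcal/mol from start to end of the path, where the products lie together as one complex. The path started from one initial conformer. The electronic energies include no zero-point energy, and a hydrogen moves in this step.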